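`F[C:3]([CH:2]=[CH2:1])=[CH2:6].c1coc(C[CH:9]=[O:8])c1`

Both reactions start from the same diene, `F[C:3]([CH:2]=[CH2:1])=[CH2:6]`, with fluorine on C3, and in both its terminal carbons C1 and C6 meet the carbonyl group of an aldehyde. The two new bonds are the same in each case: C1-C9 forms between one diene end and the carbonyl carbon, and C6-O8 forms between the other diene end and the carbonyl oxygen. The 2-furyl member is drawn as `F[C:3]([CH:2]=[CH2:1])=[CH2:6].c1coc(C[CH:9]=[O:8])c1>>F[C:3]1=[CH:2][CH2:1][C@H:9](Cc2ccco2)[O:8][CH2:6]1`, and the dimethylcarbamoyl member as `F[C:3]([CH:2]=[CH2:1])=[CH2:6].CN(C)C(=O)C[CH:9]=[O:8]>>CN(C)C(=O)C[C@@H:9]1[CH2:1][CH:2]=[C:3](F)[CH2:6][O:8]1`. In each product a six-membered ring holds C1, C2, C3, C6, O8 and C9. C2-C3 rises to a double bond, and fluorine stays on C3. C1-C2 drops to a single bond, C3-C6 drops to a single bond, and C9-O8 drops to a single bond.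

One group differs. C9 carries a methylene group in both aldehydes, and on that methylene stands either a 2-furyl ring, in `[O:8]=[CH:9]Cc1ccco1`, or a dimethylcarbamoyl group, in `CN(C)C(=O)C[CH:9]=[O:8]`. The varied group sits on no atom that gains or loses a bond, but on a neighbour of one: the methylene lies between it and C9. Does a change at this position reach the barrier, and in which direction? Does it reach the two new bonds alike?

The energies here follow one convention: unless something else is named, an energy here is an electronic energy at ωB97M-V/def2-TZVP on geometries from B3LYP-D3(BJ)/def2-SVP in the gas phase and a barrier is counted from the separated molecules. The members are compared by their exo transition states, and the endo ones are left out. Going from the dimethylcarbamoyl member to the 2-furyl member raises the barrier in electronic energy above the separated molecules at ωB97M-V/def2-TZVP//B3LYP-D3(BJ)/def2-SVP in the gas phase by 2.4 kcal/mol, from 26.5 kcal/mol to 28.9 kcal/mol.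

The transition states come next. The methylene that carries the varied group stands on C9. The next bond to ask about is C1-C9, and the question is its length in each member. C1-C9 at the transition state of the 2-furyl member, 2.06 Å, is longer than that bond at the transition state of the dimethylcarbamoyl member, 2.02 Å. The partner bond joins C6 to O8, at the opposite side of the forming ring. How long is it? C6-O8 at the transition state of the 2-furyl member, 2.02 Å, is shorter than that bond at the transition state of the dimethylcarbamoyl member, 2.06 Å.

How far have the new bonds come in each member? Progress is read from bond orders: the bond orders are of Wiberg's kind, in the IAO basis, at B3LYP-D3(BJ)/def2-SVP. The two members are about the same in the mean share of their change in bond order that the two forming bonds have made and the synchronicity, all at the transition state. Where on the path does each saddle point lie? The transition state is central in both members.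

The step ends in the ring products `FC1=CC[C@H](Cc2ccco2)OC1` and `CN(C)C(=O)C[C@@H]1CC=C(F)CO1`. For the overall energy change of the two reactions, the reaction energy in electronic energy between the separate, relaxed molecules of the two sides at ωB97M-V/def2-TZVP//B3LYP-D3(BJ)/def2-SVP in the gas phase for the 2-furyl member, -28.2 kcal/mol, is lower than that for the dimethylcarbamoyl member, -26.8 kcal/mol.

The geometry calculation has its own pair of barriers: the barrier in electronic energy above the separated molecules at B3LYP-D3(BJ)/def2-SVP in the gas phase for the dimethylcarbamoyl member, 19.8 kcal/mol, is lower than that for the 2-furyl member, 23.8 kcal/mol.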